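`O=[S@:9]1[CH2:2][CH:4]=[CH:8][C@H:7](c2ccccn2)[O:1]1`

Start with the ring as drawn. Six atoms make it up, in the order S9, C2, C4, C8, C7, O1. S9 carries a second oxygen outside the ring and is bonded to the methylene carbon C2 and to the ring oxygen O1. C4 and C8 share the ring's double bond. C7 bears one hydrogen and a pyridine ring, attached through the carbon next to the ring nitrogen, and it is bonded to O1. Both C2 and C7 therefore stand next to the double bond, one at each side of it.

What does the step do to this ring? The reaction as drawn is `O=[S@:9]1[CH2:2][CH:4]=[CH:8][C@H:7](c2ccccn2)[O:1]1>>O=[S:9]=[O:1].c1ccc(/[CH:7]=[CH:8]/[CH:4]=[CH2:2])nc1`.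

As drawn, from left to right, this step is a retro-hetero-Diels-Alder loss of sulfur dioxide from a sultine to a diene.

C2-S9 and C7-O1 break. C2-C4 and C8-C7 rise to double bonds, C4-C8 drops to a single bond, and O1-S9 gains double-bond character.

What should this cost, judged from the structures alone? The forecaster judged the carbon-sulfur bond C2-S9 long and weak. It reasoned that C7 was allylic and benzylic-like through the pyridine ring. It expected this to activate C7-O1. It thought sulfur dioxide a very stable molecule to lose. The pyridine ring should stabilise partial positive or radical character at C7 while C7-O1 stretched. The barrier should therefore be lower than an all-carbon ring would need.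

The forecaster reasoned that two sigma bonds were traded for two pi bonds and a strong second sulfur-oxygen double bond. It concluded that the ring would sit below diene plus sulfur dioxide in electronic energy.

How high is the climb? The level is ωB97M-V/def2-TZVP//B3LYP-D3(BJ)/def2-SVP in the gas phase and the energies are given in electronic energy, unless something else is named; a barrier is counted from the reactant at its lowest located minimum. The saddle point on this path is exo, and its reacting atoms form a ring of six atoms. The calculation finds a barrier of 22.0 kcal/mol in electronic energy above the reactant at its lowest located minimum at ωB97M-V/def2-TZVP//B3LYP-D3(BJ)/def2-SVP in the gas phase.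

The blind forecast of 23.0 kcal/mol for the barrier in electronic energy above the reactant at its lowest located minimum at ωB97M-V/def2-TZVP//B3LYP-D3(BJ)/def2-SVP in the gas phase lies 1.0 kcal/mol over the calculated value and counts as a hit.

Where does the count begin? The path has a minimum of its own at the reactant end, and that gives a second starting point. From there the same saddle point has a barrier of 21.9 kcal/mol in electronic energy above the minimum at the reactant end of the path at ωB97M-V/def2-TZVP//B3LYP-D3(BJ)/def2-SVP in the gas phase.

How much does the choice of level move the figure? On the geometries optimised at B3LYP-D3(BJ)/def2-SVP, the saddle point's and those of the minima on both sides, the barrier in electronic energy above the reactant at its lowest located minimum in the gas phase comes to 15.9 kcal/mol at B3LYP-D3(BJ)/def2-SVP, 22.2 kcal/mol at M06-2X/def2-TZVP, 24.6 kcal/mol at ωB97X-D/def2-SVP, 20.2 kcal/mol at ωB97X-D/def2-TZVP and 22.0 kcal/mol at ωB97M-V/def2-TZVP.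

Each of these can also be set against the level of the geometries. Set against B3LYP-D3(BJ)/def2-SVP, M06-2X/def2-TZVP//B3LYP-D3(BJ)/def2-SVP raises the barrier, counted from the reactant at its lowest located minimum, by 6.3 kcal/mol, both in electronic energy in the gas phase. Two further shifts complete the comparison: set against B3LYP-D3(BJ)/def2-SVP, ωB97X-D/def2-SVP//B3LYP-D3(BJ)/def2-SVP raises the barrier, counted from the reactant at its lowest located minimum, by 8.7 kcal/mol, both in electronic energy in the gas phase; likewise, set against B3LYP-D3(BJ)/def2-SVP, ωB97X-D/def2-TZVP//B3LYP-D3(BJ)/def2-SVP raises the barrier, counted from the reactant at its lowest located minimum, by 4.3 kcal/mol, both in electronic energy in the gas phase.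

Where does the step lead? The path ends in a 5.0 kcal/mol reaction energy in electronic energy between the minima at the two ends of the path at ωB97M-V/def2-TZVP//B3LYP-D3(BJ)/def2-SVP in the gas phase. Next comes a 6.5 kcal/mol reaction energy in electronic energy between the separate, relaxed molecules of the two sides at ωB97M-V/def2-TZVP//B3LYP-D3(BJ)/def2-SVP in the gas phase. A further figure is a 4.3 kcal/mol reaction energy in electronic energy between the minima at the two ends of the path at B3LYP-D3(BJ)/def2-SVP in the gas phase.

The blind forecast of 5.0 kcal/mol for the reaction energy in electronic energy between the separate, relaxed molecules of the two sides at ωB97M-V/def2-TZVP//B3LYP-D3(BJ)/def2-SVP in the gas phase lies 1.5 kcal/mol under the calculated value and counts as a hit.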